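Student: From this one enol amide, which bonds does each of the two rearrangements change, and how high does each barrier come out?

Tutor: Begin with the drawing of the reactant, `C[C:4](=O)[NH:5]/[C:2](O)=[CH:8]\O`. N5 sits between two carbons. One of them is C4, the carbonyl carbon of the acetyl group, which also bears a methyl group. The other is C2, which bears a hydroxyl group and is drawn with a double bond to C8. C8 bears a hydroxyl group of its own and one hydrogen.

Both channels share one event: N5-C4 breaks, and the acetyl carbon is bonded to a carbon in the product. In channel 1, `C[C:4](=O)[NH:5]/[C:2](O)=[CH:8]\O>>C[C:4](=O)[C@:2]1(O)[C@H:8](O)[NH:5]1`, C2-C4 forms and N5-C8 forms, so N5, C2 and C8 make a three-membered ring in the product; C2-C8 drops to a single bond. In channel 2, `C[C:4](=O)[NH:5]/[C:2](O)=[CH:8]\O>>[H]/[N:5]=[C:2](\O)[CH:8](O)[C:4](C)=O`, C4-C8 forms, N5-C2 rises to a double bond and C2-C8 drops to a single bond, and the product has no ring. In each channel the reacting atoms form a ring of four atoms at the saddle point.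

What would one say from the drawings alone? The forecaster reasoned that the nitrogen lone pair and the hydroxyl groups should make C8 the electron-rich end of the enol. It reasoned that C4 should be electrophilic, so that a shift of C4 from N5 to C8 would be the natural event. The forecaster argued that channel 2 would break one bond and form one, and that it would build no ring. For channel 1 it expected three bonds changing at once, with C4 going to the carbon that it thought the poorer nucleophile. The forecaster expected that closing the small ring would add to the cost. The forecaster judged that channel 2 would have the lower barrier, and it expected a large gap.

Now the saddle points; on the terms, by bond order is meant the Wiberg bond order in the IAO basis, by charge the IAO charge, at B3LYP-D3(BJ)/def2-SVP on the data set's geometries. In channel 1, the three forming and breaking bonds have made 48% of their change in bond order on average at the transition state of channel 1, and in channel 2, the two forming and breaking bonds have made 41% of their change in bond order on average at the transition state of channel 2. On the position, the transition state is central in both channels. Within channel 1, at the transition state of channel 1, C2-C4 is further along than N5-C8, and C2-C4 is further along than N5-C4 at the transition state of channel 1. On how evenly the bonds change, the synchronicity at the transition state of channel 1, 0.67, is smaller than that at the transition state of channel 2, 0.86.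

For the energies a convention is needed: the level is B3LYP-D3/TZVP in the gas phase and the energies are given in electronic energy, unless something else is named; a barrier is counted from the reactant as the data set optimised it on its own. The energies are the RGD1 data set's own, at B3LYP-D3/TZVP; the set assigned each saddle point to its reaction with a trained classifier and reports no path followed from any of them at a DFT level; bond orders and charges are ours, at B3LYP-D3(BJ)/def2-SVP on the data set's geometries. On the two barriers: the blind forecast that channel 2 would have the lower barrier holds: the barrier in electronic energy at B3LYP-D3/TZVP in the gas phase (above the reactant as the data set optimised it on its own) on channel 2, 48.8 kcal/mol, is lower than that on channel 1, 84.2 kcal/mol. The calculation gives the difference directly: the barrier in electronic energy at B3LYP-D3/TZVP in the gas phase (above the reactant as the data set optimised it on its own) of channel 2 lies 35.4 kcal/mol below that of channel 1. By these barriers, channel 2 is favoured over channel 1, of the channels that the data set holds from this reactant. On the size of the gap: the blind forecast of 15.0 kcal/mol for the gap by which channel 2 would lie below the other, both barriers taken in electronic energy at B3LYP-D3/TZVP in the gas phase (above the reactant as the data set optimised it on its own), came out 20.4 kcal/mol too small. For the two product sides the calculation finds that the reaction energy in electronic energy at B3LYP-D3/TZVP in the gas phase (between the molecules of the two sides, each as the data set optimised it on its own) on channel 1, 24.3 kcal/mol, is higher than that on channel 2, -1.2 kcal/mol.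

Last, the charges on the two atoms of the bond that breaks in both channels. On the acetyl carbon, the charge on C4 at the transition state of channel 1, 0.35 e, is more negative than that at the transition state of channel 2, 0.38 e. On the nitrogen, the charge on N5 at the transition state of channel 1, -0.43 e, is more negative than that at the transition state of channel 2, -0.29 e. Does the charge on N5 go along with the barrier here? In this pair the lower barrier in electronic energy at B3LYP-D3/TZVP in the gas phase goes with the less negative charge on N5 at the transition state.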